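The case is `COc1ccc([C:8]2=[CH:2][CH2:6][O:9][C:3](=O)[C@@H:5]2C)cc1>>COc1ccc(/[C:8]([CH:2]=[CH2:6])=[CH:5]/C)cc1.O=[C:3]=[O:9]`, and the bonds that have to break are C5-C3 and C6-O9. No pair of atoms that starts apart ends up bonded. What has to be made lies in the bond orders instead: C5-C8 rises to a double bond, C2-C6 rises to a double bond and O9-C3 rises to a double bond, while C8-C2 drops to a single bond. The ring as drawn has six atoms, C8, C2, C6, O9, C3 and C5. C8 carries the methoxyphenyl group, C5 the methyl group and C3 the carbonyl oxygen. C3 and O9 leave with that oxygen as the carbon dioxide `O=C=O`, and the other four ring atoms stay in the diene `C=C/C(=C\C)c1ccc(OC)cc1`. The step drawn here, read from left to right, is a retro-hetero-Diels-Alder loss of carbon dioxide from a 3,6-dihydro-2-pyranone to a diene.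

The saddle point and the minima on both sides were optimised at B3LYP-D3(BJ)/def2-SVP, and every other level named here is a single point on those geometries. How high does the saddle point stand above the reactant, and how far does that number differ from level to level? Where do the products lie at each level? The level is B3LYP-D3(BJ)/def2-SVP in the gas phase and the energies are given in electronic energy, unless something else is named; a barrier is counted from the reactant at its lowest located minimum.

The climb to the saddle point comes out, in the calculation, as a barrier of 41.0 kcal/mol in electronic energy above the reactant at its lowest located minimum at B3LYP-D3(BJ)/def2-SVP in the gas phase. Two levels differ from the geometry's own in basis set alone. The first of them gives a barrier of 39.4 kcal/mol in electronic energy above the reactant at its lowest located minimum at B3LYP-D3(BJ)/6-31G(d)//B3LYP-D3(BJ)/def2-SVP in the gas phase. The second gives a barrier of 37.7 kcal/mol in electronic energy above the reactant at its lowest located minimum at B3LYP-D3(BJ)/def2-TZVP//B3LYP-D3(BJ)/def2-SVP in the gas phase. Three further levels differ in functional as well and share one basis set. Here the computed climb begins with a barrier of 43.5 kcal/mol in electronic energy above the reactant at its lowest located minimum at PBE0-D3(BJ)/def2-TZVP//B3LYP-D3(BJ)/def2-SVP in the gas phase. Next comes a barrier of 45.8 kcal/mol in electronic energy above the reactant at its lowest located minimum at ωB97X-D/def2-TZVP//B3LYP-D3(BJ)/def2-SVP in the gas phase. The third of these single points yields a barrier of 46.5 kcal/mol in electronic energy above the reactant at its lowest located minimum at ωB97M-V/def2-TZVP//B3LYP-D3(BJ)/def2-SVP in the gas phase.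

Now the other end of the step, the diene and carbon dioxide set against the reactant. The calculation arrives at a reaction energy in electronic energy between the separate, relaxed molecules of the two sides at B3LYP-D3(BJ)/def2-SVP in the gas phase that comes to 3.6 kcal/mol. For the two basis sets there is a reaction energy in electronic energy between the separate, relaxed molecules of the two sides at B3LYP-D3(BJ)/6-31G(d)//B3LYP-D3(BJ)/def2-SVP in the gas phase that comes to 4.4 kcal/mol. Then comes a reaction energy in electronic energy between the separate, relaxed molecules of the two sides at B3LYP-D3(BJ)/def2-TZVP//B3LYP-D3(BJ)/def2-SVP in the gas phase that comes to -2.9 kcal/mol. The three remaining levels begin with a reaction energy in electronic energy between the separate, relaxed molecules of the two sides at PBE0-D3(BJ)/def2-TZVP//B3LYP-D3(BJ)/def2-SVP in the gas phase that comes to 5.2 kcal/mol. After it stands a reaction energy in electronic energy between the separate, relaxed molecules of the two sides at ωB97X-D/def2-TZVP//B3LYP-D3(BJ)/def2-SVP in the gas phase that comes to 0.8 kcal/mol. The last of the series has a reaction energy in electronic energy between the separate, relaxed molecules of the two sides at ωB97M-V/def2-TZVP//B3LYP-D3(BJ)/def2-SVP in the gas phase that comes to 2.8 kcal/mol.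

What remains is each level set against the geometry's own, in the same order. Going from B3LYP-D3(BJ)/def2-SVP to B3LYP-D3(BJ)/6-31G(d)//B3LYP-D3(BJ)/def2-SVP, in electronic energy in the gas phase, lowers the barrier, counted from the reactant at its lowest located minimum, by 1.7 kcal/mol. For the second basis set, going from B3LYP-D3(BJ)/def2-SVP to B3LYP-D3(BJ)/def2-TZVP//B3LYP-D3(BJ)/def2-SVP, in electronic energy in the gas phase, lowers the barrier, counted from the reactant at its lowest located minimum, by 3.3 kcal/mol. Among the three levels with another functional, going from B3LYP-D3(BJ)/def2-SVP to PBE0-D3(BJ)/def2-TZVP//B3LYP-D3(BJ)/def2-SVP, in electronic energy in the gas phase, raises the barrier, counted from the reactant at its lowest located minimum, by 2.4 kcal/mol. For the next of them, going from B3LYP-D3(BJ)/def2-SVP to ωB97X-D/def2-TZVP//B3LYP-D3(BJ)/def2-SVP, in electronic energy in the gas phase, raises the barrier, counted from the reactant at its lowest located minimum, by 4.8 kcal/mol. Finally, going from B3LYP-D3(BJ)/def2-SVP to ωB97M-V/def2-TZVP//B3LYP-D3(BJ)/def2-SVP, in electronic energy in the gas phase, raises the barrier, counted from the reactant at its lowest located minimum, by 5.5 kcal/mol.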